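At the reactant end of the path stand two molecules, `C[C:8]#[N+:7][N-:4]c1ccc(F)cc1` and `FC(F)(F)[C:9]#[N:2]`, and the drawing leads from them to `C[c:8]1[n:7][n:4](-c2ccc(F)cc2)[c:9](C(F)(F)F)[n:2]1`. The step drawn here, read from left to right, is a 1,3-dipolar cycloaddition of a nitrile imine to a cyano group. In the nitrile imine, C8 carries a methyl group and is drawn with a triple bond to N7, which bears a formal positive charge. The neighbouring N4 bears a formal negative charge and a fluorophenyl ring, with the fluorine atom para to the ring carbon attached to N4. The atoms C8, N7 and N4 make up a chain of three, and its two ends are C8 and N4. In the other molecule, C9 carries a trifluoromethyl group and is drawn with a triple bond to N2, and these two atoms are the ends of the cyano group. Each end of the chain meets one end of the cyano group: C8 goes to N2 and N4 goes to C9, so two bonds form, C8-N2 and N4-C9, and a ring closes. The product holds a five-membered ring with three nitrogen atoms and two carbon atoms. No bond breaks in the drawing. N7 takes on no new bond and stays joined to both C8 and N4. C8-N7 and N2-C9, drawn as triple bonds on the left, stand inside the ring on the right. C8 keeps its methyl group, C9 keeps its trifluoromethyl group, and N4 keeps its fluorophenyl ring.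

Unless something else is named, an energy here is an electronic energy at B3LYP-D3(BJ)/def2-SVP in the gas phase and a barrier is counted from the complex of the two partners. The charges are IAO charges and the bond orders are of Wiberg's kind, in the IAO basis. The atoms to look at on the climb are the two pairs that must meet, C8 with N2 and N4 with C9. How far apart do they stand there? The point at 25% of the stretch of the path in which the bonds change has an electronic energy at B3LYP-D3(BJ)/def2-SVP in the gas phase of 5.8 kcal/mol above the complex of the two partners, with 2.29 Å for C8-N2 (bond order 0.17), 2.25 Å for N4-C9 (0.21). Where does the transition state lie? The transition state comes at 28% of the stretch of the path in which the bonds change. How high does it stand? The saddle point carries a barrier of 5.9 kcal/mol in electronic energy above the complex of the two partners at B3LYP-D3(BJ)/def2-SVP in the gas phase. Beside it stands a barrier of 7.0 kcal/mol in electronic energy above the complex of the two partners at ωB97M-V/def2-TZVP//B3LYP-D3(BJ)/def2-SVP in the gas phase. How far have the two forming bonds changed at that point? At the transition state the two forming bonds stand, on average, at 16% of their change in bond order; under 40% counts as early and over 60% as late, so it is early; the per cent of the stretch measures something else, the place on the way. The path has a single stage. Attention then stays on C8 with N2 and N4 with C9. The point at 74% of the stretch of the path in which the bonds change has an electronic energy at B3LYP-D3(BJ)/def2-SVP in the gas phase of 27.5 kcal/mol below the complex of the two partners, with 1.62 Å for C8-N2 (bond order 0.94), 1.74 Å for N4-C9 (0.82). At 74% of that stretch the path is not yet at its end: the energy there lies 50.3 kcal/mol above the minimum at the product end of the path. The step has a reaction energy of -77.8 kcal/mol in electronic energy between the minima at the two ends of the path at B3LYP-D3(BJ)/def2-SVP in the gas phase.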